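In the reaction `C[N+:2](=[CH2:1])[N-:3]C(=O)C(F)(F)F.COC(=O)C[C:8]#[CH:4]>>COC(=O)C[C:8]1=[CH:4][N:3](C(=O)C(F)(F)F)[N:2](C)[CH2:1]1`, a methyl group sits on N2 and a trifluoroacetyl group sits on N3, C1 is a methylene end with two hydrogens, C4 is the terminal alkyne carbon with one hydrogen, and C8 carries a methylene group bonded to a methyl ester. As drawn, from left to right, this step is a 1,3-dipolar cycloaddition of an azomethine imine to an alkyne.

In `[CH2:1]=[N+:2](C)[N-:3]C(=O)C(F)(F)F` the three reacting atoms lie in the chain C1, N2, N3. N2 bears the formal positive charge and a double bond to C1, and N3 bears the formal negative charge beside the carbonyl carbon of its acyl group. In `[CH:4]#[C:8]CC(=O)OC` the two reacting atoms are C4 and C8, joined by a triple bond. Two bonds form in this step. C1-C8 joins the methylene end to the substituted alkyne carbon, and N3-C4 joins the acylated nitrogen to the terminal alkyne carbon. C1-N2 drops to a single bond, and C8-C4 drops to a double bond. The product `COC(=O)C[C:8]1=[CH:4][N:3](C(=O)C(F)(F)F)[N:2](C)[CH2:1]1` contains a new five-membered ring of C1, N2, N3, C4 and C8 and carries no formal charges. Its ester side chain stands on the ring carbon C8 beside the ring methylene C1, and its vinylic hydrogen stands on C4 beside N3.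

The geometries come from B3LYP-D3(BJ)/def2-SVP; the barriers, electronic energies in the gas phase, count from the separated molecules. Between B3LYP/def2-SVP and B3LYP-D3(BJ)/def2-SVP this step's barrier moves by -8.6 kcal/mol: from 12.3 kcal/mol to 3.7 kcal/mol. Computed alike, 392 steps of its class show a median move of -8.6 kcal/mol; eight of ten moves range from -10.1 kcal/mol to -7.3 kcal/mol: this step lies inside that span. In eight of ten or more of these steps the class's median, added to the barrier at B3LYP/def2-SVP, gave the barrier at B3LYP-D3(BJ)/def2-SVP to within 1.5 kcal/mol: on a next step of the class computed alike allow for that much. With nothing added this step's barriers at B3LYP/def2-SVP and at B3LYP-D3(BJ)/def2-SVP lie 8.6 kcal/mol apart; once the median is added the distance is 0.0 kcal/mol (the sum: 3.7 kcal/mol): within the allowance. This step is itself among the 392 steps counted.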